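Two bonds change in `c1(ccc(cc1)[C@@H](c1ccccc1)[C@H](C[N:6](Cc1ccccc1)C)O)F.[CH3:5][Br:8]>>c1ccccc1C[N+:6](C[C@@H]([C@H](c1ccccc1)c1ccc(F)cc1)O)([CH3:5])C.[Br-:8]`: N6-C5 forms and C5-Br8 breaks. The drawing shows a substitution of halide by a tertiary amine. N6 is the nitrogen of the substrate and carries three carbon groups: a methyl group, a benzyl group and a methylene group. That methylene group is joined to a carbon bearing a hydroxyl group, and this carbon is joined in turn to a carbon bearing a phenyl ring and a fluorophenyl ring. C5 is the carbon of the bromomethane, and its neighbours are three hydrogens and Br8. In the product N6 has four carbon neighbours and a formal positive charge, while Br8 stands alone as bromide. The hydroxyl group and both rings stand outside the list of changing bonds. Three questions arise from these structures. What do N6-C5 and C5-Br8 measure at the transition state? How far has each bond changed there? Which partner gives electrons to the other?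

The bromomethane has C5-Br8 measuring 1.94 Å in the path's first minimum. The calculation places the two bonds at 1.96 Å for N6-C5 and 2.46 Å for C5-Br8 at the saddle. The cationic nitrogen appears with an N6-C5 length of 1.49 Å in the path's last minimum. For the electronic picture, charges and Wiberg bond orders are those of GFN2-xTB. The two changing bonds appear as N6-C5 with a bond order of 0.38 in the transition structure and C5-Br8 with a bond order of 0.56. As for the electrons, the substrate has given up charge at the transition state, and the bromomethane has taken up charge at the transition state. How high, finally, is the barrier? The origin of energies and geometries is the neural network potential OrbMol v2. On energy, barriers start from the separated molecules, as gas-phase electronic energy, if nothing else is said. The step comes out with a 20.6 kcal/mol barrier. The path was traced from a single starting conformer. The potential was built to copy ωB97M-V in def2-TZVPD.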